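Confronted with `C[S@@:4](=[O:8])[C:7]1(c2ccco2)CC[CH2:5]1>>C[S:4][OH:8].c1coc([C:7]2=[CH:5]CC2)c1`, the forecaster pictured the sulfinyl oxygen O8 reaching across to H5 on the neighbouring ring carbon C5. As drawn, from left to right, this step is a sulfoxide syn elimination. The reactant `C[S@@:4](=[O:8])[C:7]1(c2ccco2)CC[CH2:5]1` is built on a four-membered carbon ring. One ring carbon, C7, carries the furyl ring and the sulfur S4, and its neighbour C5 carries H5. As drawn, H5-O8 forms, H5-C5 and C7-S4 break, S4-O8 drops to a single bond, and C5-C7 rises to a double bond. The sulfur departs in `CSO`, and the carbon framework remains as `C1=C(c2ccco2)CC1`.

The forecaster reasoned that the barrier should depend on the strength of the breaking bonds. It thought that C7 was a tertiary centre bearing a furyl ring, so the C7-S4 bond should be weak. It expected the new double bond to be conjugated with the furan and to stabilise the transition state. The forecaster judged that the four-membered ring of the product would impose an opposing cost. That cost should be partly felt at the transition state. The forecaster concluded that the activating influences should slightly outweigh this cost. It reasoned that a step close to thermoneutral should have a transition state roughly midway. It expected C7-S4 to be stretched at that point and H5 to be roughly shared between C5 and O8.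

The geometry comes first, beginning with the bond to sulfur. The calculation starts from C7-S4 measuring 1.90 Å at the reactant end of the path and arrives at C7-S4 measuring 2.67 Å at the transition state. As for this carbon-sulfur distance, the forecast of 2.35 Å for C7-S4 is 0.32 Å shorter than the calculated value. The migrating hydrogen comes next, where the path runs from H5-C5 measuring 1.10 Å at the reactant end of the path to H5-C5 measuring 1.28 Å at the transition state. On the oxygen side, the computed path offers H5-O8 measuring 0.98 Å at the product end of the path, set against H5-O8 measuring 1.32 Å at the transition state. The forecast of 1.30 Å for H5-O8 is 0.02 Å shorter than the calculated value and counts as a hit. The optimised structure also has an angle H5-C5-C7-S4 of -3° at the transition state.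

The electronic description of the saddle point is the next question. By bond order is meant the Wiberg bond order in the IAO basis, by charge the IAO charge, at B3LYP-D3(BJ)/def2-SVP. Sulfur goes from a charge of 1.01 e on S4 at the reactant end of the path to a charge of 0.56 e on S4 at the transition state, and the sulfinyl oxygen goes from a charge of -0.87 e on O8 at the reactant end of the path to a charge of -0.69 e on O8 at the transition state. The bonds to the hydrogen show H5-O8 with a bond order of 0.37 and H5-C5 with a bond order of 0.52. The carbon framework shows C7-S4 with a bond order of 0.26 and C5-C7 with a bond order of 1.27. H5-O8 has covered 45% of the way to its product bond order, and H5-C5 has covered 46% of the way to its product bond order. C7-S4 has covered 68% of the way to its product bond order. On average the three forming and breaking bonds stand at 53% of their change in bond order, with a synchronicity of 0.86 at the transition state. Turning to the position of the saddle point, the blind forecast that the transition state would be central holds: this is a central transition state.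

The energies remain. The path has a single stage. Energies are given in free energy (harmonic, 1 M) at PBE0-D3(BJ)/def2-TZVP//B3LYP-D3(BJ)/def2-SVP in the gas phase and a barrier is counted from the minimum at the reactant end of the path, unless something else is named. A continuum treatment of the medium can be applied to this saddle point as well: going from the gas phase to a conductor-like polarizable continuum model of acetonitrile at B3LYP-D3(BJ)/def2-SVP, in electronic energy, raises the barrier, counted from the reactant at its lowest located minimum, by 1.2 kcal/mol. Back in the gas phase, with the saddle point and the minima on both sides kept as optimised at B3LYP-D3(BJ)/def2-SVP, the barrier in free energy (harmonic, 1 M) above the minimum at the reactant end of the path in the gas phase comes to 19.9 kcal/mol at B3LYP-D3(BJ)/def2-SVP, 26.1 kcal/mol at B3LYP-D3(BJ)/def2-TZVP, 23.2 kcal/mol at PBE0-D3(BJ)/def2-SVP, 33.5 kcal/mol at ωB97X-D/def2-TZVP and 29.3 kcal/mol at PBE0-D3(BJ)/def2-TZVP. The blind forecast of 27.0 kcal/mol for the barrier in free energy (harmonic, 1 M) above the minimum at the reactant end of the path at PBE0-D3(BJ)/def2-TZVP//B3LYP-D3(BJ)/def2-SVP in the gas phase lies 2.3 kcal/mol under the calculated value.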